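We begin with the ring in which the bonds change, and we draw it from the reaction on the board: `FC(F)(F)/[CH:5]=[CH:7]/[CH:9]=[CH2:2].C[C:4](C)=[CH:3]C(=O)C(F)(F)F>>C[C:4]1(C)[CH2:2][CH:9]=[CH:7][C@H:5](C(F)(F)F)[C@H:3]1C(=O)C(F)(F)F`. Six atoms make up that ring: C2, C9, C7, C5, C3 and C4. C2 is the methylene end of the four-carbon chain, and C5, at its other end, bears the trifluoromethyl group. C4 carries two methyl groups, and C3 carries the trifluoroacetyl group. Two bonds form, C2-C4 and C5-C3. C9-C7 gains double-bond character, and C2-C9, C7-C5 and C4-C3 each drop to a single bond. The step drawn here, read from left to right, is a Diels-Alder reaction. Ours is the exo saddle point, with the carbonyl of the trifluoroacetyl group s-cis to the reacting C4-C3 double bond.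

So we have one saddle point on the board. How high is it, and what do we mean when we say "the barrier"? We need a convention: here the level is ωB97M-V/def2-TZVP//B3LYP-D3(BJ)/def2-SVP in the gas phase, energies are told in electronic energy and a barrier is measured from the separated molecules, save where something else is named. The saddle point carries a 22.8 kcal/mol barrier in electronic energy above the separated molecules at ωB97M-V/def2-TZVP//B3LYP-D3(BJ)/def2-SVP in the gas phase.

Now we go through the kinds of energy, one at a time. The zero-point term enters with a 24.8 kcal/mol barrier in electronic energy with zero-point energy above the separated molecules at ωB97M-V/def2-TZVP//B3LYP-D3(BJ)/def2-SVP in the gas phase. The barrier, counted from the separated molecules, rises by 2.0 kcal/mol when electronic energy with zero-point energy takes the place of electronic energy at B3LYP-D3(BJ)/def2-SVP in the gas phase. Enthalpy comes next, with a 23.8 kcal/mol barrier in enthalpy above the separated molecules at ωB97M-V/def2-TZVP//B3LYP-D3(BJ)/def2-SVP in the gas phase.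

The free energy of activation is the difference in free energy between the saddle point and the separated reactants in their standard state. The harmonic treatment yields a 39.8 kcal/mol barrier in free energy (harmonic, 1 atm) above the separated molecules at ωB97M-V/def2-TZVP//B3LYP-D3(BJ)/def2-SVP in the gas phase. The barrier, counted from the separated molecules, rises by 17.0 kcal/mol when free energy (harmonic, 1 atm) takes the place of electronic energy at B3LYP-D3(BJ)/def2-SVP in the gas phase. With the low modes after Grimme, we write a 40.3 kcal/mol barrier in free energy (low modes after Grimme, 1 atm) above the separated molecules at ωB97M-V/def2-TZVP//B3LYP-D3(BJ)/def2-SVP in the gas phase. The barrier, counted from the separated molecules, rises by 17.5 kcal/mol when free energy (low modes after Grimme, 1 atm) takes the place of electronic energy at B3LYP-D3(BJ)/def2-SVP in the gas phase. What happens when we change the standard state? The harmonic treatment now yields a 37.9 kcal/mol barrier in free energy (harmonic, 1 M) above the separated molecules at ωB97M-V/def2-TZVP//B3LYP-D3(BJ)/def2-SVP in the gas phase. The low-mode treatment, on that same standard state, yields a 38.5 kcal/mol barrier in free energy (low modes after Grimme, 1 M) above the separated molecules at ωB97M-V/def2-TZVP//B3LYP-D3(BJ)/def2-SVP in the gas phase.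

Next we keep the structures and change the method. Level after level on the same structures (the saddle point and the minima on both sides, from B3LYP-D3(BJ)/def2-SVP), the barrier in electronic energy above the separated molecules in the gas phase reads 15.2 kcal/mol at B3LYP-D3(BJ)/def2-SVP, 14.5 kcal/mol at B3LYP-D3(BJ)/6-31G(d), 22.3 kcal/mol at M06-2X/def2-TZVP, 19.4 kcal/mol at ωB97X-D/def2-SVP and 22.8 kcal/mol at ωB97M-V/def2-TZVP. How does each of these stand against the level of the geometry itself? We take the other basis set with the same functional. With B3LYP-D3(BJ)/def2-SVP as the reference, B3LYP-D3(BJ)/6-31G(d)//B3LYP-D3(BJ)/def2-SVP moves the barrier, counted from the separated molecules, by no more than 0.7 kcal/mol, in electronic energy in the gas phase: the two values count as about the same. Then we turn to the other functionals. With B3LYP-D3(BJ)/def2-SVP as the reference, ωB97X-D/def2-SVP//B3LYP-D3(BJ)/def2-SVP gives a barrier, counted from the separated molecules, that is 4.2 kcal/mol higher, in electronic energy in the gas phase. With B3LYP-D3(BJ)/def2-SVP as the reference, M06-2X/def2-TZVP//B3LYP-D3(BJ)/def2-SVP gives a barrier, counted from the separated molecules, that is 7.1 kcal/mol higher, in electronic energy in the gas phase.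

Where does the step lead, once the ring has closed? The path ends with a reaction energy of -28.6 kcal/mol in electronic energy between the minima at the two ends of the path at B3LYP-D3(BJ)/def2-SVP in the gas phase. The calculation also gives a reaction energy of -33.7 kcal/mol in electronic energy between the minima at the two ends of the path at ωB97M-V/def2-TZVP//B3LYP-D3(BJ)/def2-SVP in the gas phase.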